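Question: in the reaction `C/[CH:2]=[N:6]/O.[OH:1][CH:9]([NH2:10])[CH3:3]>>[O:1]=[CH:9][NH2:10].C[CH:2]([NH:6]O)[CH3:3]`, which bonds change, where does the transition state lie, and do the bonds change together or one after the other?

Answer: C3-C2 and H1-N6 are the two bonds that form, and C9-C3 and O1-H1 are the two that break. Beside these, C2-N6 drops to a single bond and C9-O1 rises to a double bond.

The drawn structures show what this means for each atom. The left side holds two molecules. In `C/[CH:2]=[N:6]/O`, C2 carries a methyl group and is double-bonded to N6, and N6 carries a hydroxy group. In `[CH3:3][CH:9]([NH2:10])[OH:1]`, C9 carries O1, N10 and the methyl carbon C3, and O1 carries H1. The right side holds `[NH2:10][CH:9]=[O:1]`, in which C9 is double-bonded to O1 and joined to N10, and `C[CH:2]([CH3:3])[NH:6]O`, in which C2 carries two methyl groups, one of them C3, and N6 carries the former H1 beside its hydroxy group. So the methyl group C3 passes from C9 to C2, and the hydrogen H1 passes from O1 to N6. Both C3 and H1 leave the molecule that holds C9 and end on the molecule that holds C2. At the transition state six of the seven named atoms, C9, C3, C2, N6, H1 and O1, form a ring, and N10 stands outside it.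

Four things are open. Where on the path does the transition state lie? How high is it? How far has each of the bonds C3-C2, H1-N6, C9-C3 and O1-H1 come there? Does any of them change after the others?

The numbers need a convention. Energies are given in electronic energy at B3LYP-D3(BJ)/def2-SVP in the gas phase, unless something else is named, and a barrier is counted from the complex of the two partners. Bond orders are Wiberg bond orders in the IAO basis and charges are IAO charges.

The atoms to watch are H1, which has O1 and N6 as neighbours in the ring, and C3, which has C9 and C2. In the calculation, at 2% of the stretch of the path in which the bonds change the electronic energy at B3LYP-D3(BJ)/def2-SVP in the gas phase is 31.2 kcal/mol above the complex of the two partners, with C3-C2 at 2.75 Å (bond order 0.01), H1-N6 at 1.58 Å (0.19), C9-C3 at 1.67 Å (0.95), O1-H1 at 1.01 Å (0.69).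

Next, look at the same four bonds at the top of the climb. The transition state lies at 44% of the stretch of the path in which the bonds change, and judged by how far the bond changes have come, the transition state is late. On the computed path, at 44% of the stretch of the path in which the bonds change the electronic energy at B3LYP-D3(BJ)/def2-SVP in the gas phase is 75.9 kcal/mol above the complex of the two partners, with C3-C2 at 2.44 Å (bond order 0.27), H1-N6 at 1.05 Å (0.77), C9-C3 at 2.17 Å (0.43), O1-H1 at 1.73 Å (0.11).

How high is the barrier? The calculation finds a barrier in electronic energy above the complex of the two partners at B3LYP-D3(BJ)/def2-SVP in the gas phase that comes to 75.9 kcal/mol. Right beside it stands a barrier in electronic energy above the complex of the two partners at ωB97M-V/def2-TZVP//B3LYP-D3(BJ)/def2-SVP in the gas phase that comes to 80.3 kcal/mol.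

Which of the bonds has come furthest at this saddle point? O1-H1 and H1-N6 are about equally far along at the transition state, at the transition state, C9-C3 is less advanced than H1-N6, and at the transition state, C3-C2 is less advanced than C9-C3.

Now the whole stretch: do the four bonds change together or one after the other? O1-H1 is half changed at 21% of the stretch of the path in which the bonds change, H1-N6 is half changed at 21% of that stretch, and C9-C3 is half changed at 40% of that stretch. C3-C2 is half changed at 57% of that stretch. For the sequence, along the path C3-C2 lags behind H1-N6, along the path C3-C2 lags behind C9-C3 and along the path C3-C2 lags behind O1-H1.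

The closing look goes to the other side of the barrier. The bonds to read there are C3-C2 and C9-C3, with H1-N6 and O1-H1 beside them. Computed there, at 99% of the stretch of the path in which the bonds change the electronic energy at B3LYP-D3(BJ)/def2-SVP in the gas phase is 31.2 kcal/mol above the complex of the two partners, with C3-C2 at 1.72 Å (bond order 0.93), H1-N6 at 1.02 Å (0.87), C9-C3 at 2.62 Å (0.01), O1-H1 at 1.91 Å (0.04). At 99% of that stretch the path is not yet at its end: the energy there lies 35.6 kcal/mol above the minimum at the product end of the path. The calculation gives a -4.4 kcal/mol reaction energy in electronic energy between the minima at the two ends of the path at B3LYP-D3(BJ)/def2-SVP in the gas phase.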